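The bonds that have to be made and broken in this case carry the atom labels of the reaction as drawn: `COC(=O)[C:8](/[CH:7]=[N:6]/c1cccc(Cl)c1)=[N+:1]=[N-:3]>>COC(=O)[c:8]1[cH:7][n:6](-c2cccc(Cl)c2)[n:3][n:1]1`. As drawn, from left to right, this step is a ring closure of an alpha-diazoimine to a 1,2,3-triazole. N6-N3 is the one new bond on the product side, and as drawn no bond between two atoms is gone: reactant and product are isomers. The reactant is an open chain with the five atoms N3, N1, C8, C7 and N6 in an unbranched run. C8 is the diazo carbon; it bears the methyl ester group, is singly bonded to C7 and is doubly bonded to N1. N1 is doubly bonded in turn to the terminal atom N3, and these two nitrogens carry the formal charges of the drawing, plus on N1 and minus on N3. C7 carries one hydrogen and a double bond to N6, the imine nitrogen. N6 bears a phenyl ring with a chlorine in the meta position. The new bond joins the terminal nitrogen N3 to this imine nitrogen N6. The product has no formal charges. Its triazole is a ring of five atoms, three of them nitrogen. In the ring, N6 has three bonds, to C7, to N3 and to the chlorophenyl ring, C7 bears the hydrogen, and C8 bears the ester group. Written with localised bonds, N6-C7 and C8-N1 drop to single bonds and C7-C8 rises to a double bond. By reaction energy is meant the difference between the reactant and the product, each at its lowest located minimum; both levels are run on one set of geometries, from B3LYP-D3(BJ)/def2-SVP; the energies are electronic, in the gas phase. This step's reaction energy reads -13.1 kcal/mol at B3LYP-D3(BJ)/def2-SVP and -10.8 kcal/mol at B3LYP-D3(BJ)/def2-TZVP; the shift is +2.3 kcal/mol. Among the 92 steps counted for this class, the same change of level shifts the reaction energy by +2.3 kcal/mol in the median, by +1.9 kcal/mol to +2.8 kcal/mol in eight of ten; this step, one of those counted, lies inside that span. On a further step of the class, add 2.3 kcal/mol to the value at B3LYP-D3(BJ)/def2-SVP, and the result estimates its reaction energy at B3LYP-D3(BJ)/def2-TZVP, allowing 0.5 kcal/mol, as far as that span reaches from the median; it is the shift's spread that the margin measures: how near either level comes to the true value is another matter. Worked on this step, -13.1 kcal/mol plus 2.3 kcal/mol makes -10.8 kcal/mol: the value at B3LYP-D3(BJ)/def2-TZVP, to the tenth.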